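`C[B:7](C)[C@H:4]1[CH:9]=[CH:5][CH:3]=[C:2]1CC#N`

Notes to self, structures first. The reactant carries a dimethylboryl group on C4, the one ring carbon with four single bonds, and a cyanomethyl group on C2, its ring neighbour: `C[B:7](C)[C@H:4]1[CH:9]=[CH:5][CH:3]=[C:2]1CC#N>>C[B:7](C)[C@@H:9]1[CH:4]=[C:2](CC#N)[CH:3]=[CH:5]1`. As drawn, from left to right, this step is a [1,5]-sigmatropic shift of a boryl group around a cyclopentadiene ring.

The ring has five carbons: C4, C9, C5, C3, C2 in that order, closing back onto C4. B7 bears two methyl groups and C4, three bonds in all, and no atom carries a formal charge. C4 also bears one hydrogen. The reactant has its two ring double bonds between C9 and C5 and between C3 and C2, and C5 and C3, joined by a single bond, each bear one hydrogen. Both ring neighbours of C4 are double-bond carbons as drawn: C9 with a hydrogen, C2 with the cyanomethyl group, a methylene carbon that bears the cyano group.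

Where does boron end up? On C9, the neighbour of C4 that bears the hydrogen. One bond forms and one breaks: B7-C9 forms, B7-C4 breaks. In the same step the ring's double bonds shift. C4-C2 rises to a double bond, and C5-C3 rises to a double bond. C9-C5 drops to a single bond, and C3-C2 drops to a single bond. The two methyl groups on boron and the cyanomethyl group are drawn the same on both sides, and none of their bonds changes.

New in the product: C9 is now the ring carbon with four single bonds, bearing B7 and one hydrogen, and C4 is a double-bond carbon with one hydrogen. C2 keeps the cyanomethyl group, and it and the boron-bearing carbon C9 now share the neighbour C4.

B3LYP-D3(BJ)/def2-SVP for energies, geometries and harmonic frequencies alike, an ideal gas at 298.15 K and 1 atm; in this class one molecule passes through the saddle point, and barriers count from the reactant at its lowest located minimum. The Gibbs free energy of activation is the electronic barrier plus the changes in zero-point energy and thermal enthalpy, plus the entropy term, which is minus the temperature times the change in entropy. A correction of +0.3 kcal/mol leads from 5.6 kcal/mol in electronic energy to 5.9 kcal/mol in free energy. By itself the entropy term is +0.9 kcal/mol: on one molecule's way to the saddle point, translation and nearly all rotation stay as they were. In the 46 reactions counted for this class the median correction is +0.8 kcal/mol, four in five from +0.3 kcal/mol to +1.2 kcal/mol; here it lies at the lower end of that range. A margin of 0.5 kcal/mol around the electronic barrier plus 0.8 kcal/mol took in at least four in five of these reactions: keep it for a further reaction. 5.6 kcal/mol plus 0.8 kcal/mol makes 6.4 kcal/mol; computed: 5.9 kcal/mol; the gap, 0.5 kcal/mol, lies inside the margin.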